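`CC(=O)[C@@H]1[C@@H](Cl)[C@H:5]2[CH:2]=[CH:6][C@@H:8]1[C:9](=O)[O:4]2`

Two bonds have to break here, C8-C9 and C5-O4, and no new bond joins atoms that were apart; look at the step as drawn: `CC(=O)[C@@H]1[C@@H](Cl)[C@H:5]2[CH:2]=[CH:6][C@@H:8]1[C:9](=O)[O:4]2>>O=[C:9]=[O:4].CC(=O)[C@@H]1[C@@H](Cl)[CH:5]=[CH:2][CH:6]=[CH:8]1`. The step drawn here, read from left to right, is a retro-Diels-Alder loss of carbon dioxide from the bicyclic adduct of a 2-pyrone and an alkene.

What is the molecule on the left? C5 and C8 are its bridgeheads, joined by three bridges of two atoms each. One bridge is the alkene C2-C6, one is the lactone link O4-C9, with a carbonyl oxygen on C9, and one is a pair of saturated carbons. Of that pair, the carbon bonded to C5 carries the chlorine, and the carbon bonded to C8 carries the acetyl group. C5 and C8 each have one hydrogen as well.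

What stands on the right? Two molecules. C9 and O4 leave with the carbonyl oxygen as carbon dioxide, and O4-C9 rises to a double bond. The other molecule is a cyclohexadiene, a six-membered ring of C5, C2, C6, C8 and the two carbons with chlorine and acetyl. Where are its double bonds? C2-C5 rises to a double bond, C8-C6 rises to a double bond, and C6-C2 drops to a single bond.

Reaction energies are differences between the separate, relaxed molecules of the two sides; all energies are electronic energies in the gas phase; one set of geometries, optimised at B3LYP-D3(BJ)/def2-SVP, serves both levels. From B3LYP-D3(BJ)/def2-SVP to ωB97M-V/def2-TZVP this step's reaction energy goes from -5.1 kcal/mol to -3.4 kcal/mol; the shift is +1.7 kcal/mol. Over 384 counted steps of this class, the median shift is +1.5 kcal/mol, with eight of ten between +0.7 kcal/mol and +2.7 kcal/mol; this step, one of those counted, lies inside that span. For a further step in this class, the reaction energy at ωB97M-V/def2-TZVP is estimated as the one at B3LYP-D3(BJ)/def2-SVP plus 1.5 kcal/mol, usually to within 1.2 kcal/mol, that span's farthest reach from its median; what the margin covers is the shift's spread among the counted steps, not the error of either level. Worked on this step, -5.1 kcal/mol plus 1.5 kcal/mol makes -3.6 kcal/mol; the value computed at ωB97M-V/def2-TZVP is -3.4 kcal/mol; 0.2 kcal/mol apart, inside the margin.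

How often such an estimate holds was counted on some computed cases of the class; for further cases it may hold less often.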